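In `C[Si](C)(C)O[C@H:2]1[CH:4]=[CH:5][CH:3]=[CH:9]1>>C[Si](C)(C)O[C:2]1=[CH:4][CH:5]=[CH:3][CH2:9]1`, the bond to make is H2-C9 and the bond to break is H2-C2. The step drawn here, read from left to right, is a [1,5]-sigmatropic hydrogen shift.

The starting material is a cyclopentadiene carrying a trimethylsilyl ether. Its five-membered ring is all carbon: C2, C4, C5, C3 and C9 in that order, with C9 closing back onto C2. C2 is the one saturated ring carbon. It bears H2, the oxygen and its two ring neighbours, C4 and C9. The oxygen leads on to silicon, and the silicon carries three methyl groups. The two ring double bonds are C4-C5 and C3-C9, joined through the single bond C5-C3. C4, C5, C3 and C9 each bear one hydrogen as drawn. Read around the ring from C2 in either direction, the atoms come in the same sequence, and the drawing names C9 as the carbon that receives H2. C2 and C9 are neighbours in the ring, and the ring bond between them stays in place, so the ring keeps its five carbons. The oxygen, the silicon and the methyl groups stay as they are.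

Four ring bonds change along with the hydrogen. C2-C4 rises to a double bond, and so does C5-C3. C4-C5 drops to a single bond, and C3-C9 drops to a single bond. New in the product are an oxygen-bearing double-bond carbon at C2, which has lost its hydrogen, and a methylene at C9, which holds the former H2 beside its own hydrogen.

Barriers from the reactant at its lowest located minimum, in electronic energy, in the gas phase, on geometries optimised at B3LYP-D3(BJ)/def2-SVP. From M06-2X/def2-TZVP to ωB97M-V/def2-TZVP this step's barrier goes from 21.2 kcal/mol to 22.5 kcal/mol: by +1.3 kcal/mol. Over 502 steps of the class, computed alike, that change has a median of +0.2 kcal/mol; its middle eight tenths run from -0.4 kcal/mol to +1.0 kcal/mol: this step lies over the upper end of that span. A small median move, +0.2 kcal/mol: on a next step of this class computed alike allow for 0.8 kcal/mol around the barrier at M06-2X/def2-TZVP with the median added: so near the sum came to the barrier at ωB97M-V/def2-TZVP in eight of ten or more of these steps. This step's own sum, 21.4 kcal/mol, misses its barrier at ωB97M-V/def2-TZVP by 1.1 kcal/mol: more than the allowance.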